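`C[n:7]1[n:9][n:2][c:6](-c2ccc(-c3ccccc3F)cc2)[n:8]1`

Look at the drawing first, and you can read a lot off it. The reactant holds a ring of five atoms, four of them nitrogen. Going round it, you meet N7, N9, N2, C6 and N8, and N8 closes the circle back to N7. N7 carries a methyl group. C6 carries a benzene ring linked through its para position to a second benzene ring, and that far ring has a fluorine right next to the link. N9, N2 and N8 carry no group at all.

Here is the step as drawn: `C[n:7]1[n:9][n:2][c:6](-c2ccc(-c3ccccc3F)cc2)[n:8]1>>C[N-:7][N+:8]#[C:6]c1ccc(-c2ccccc2F)cc1.[N:9]#[N:2]`. The step drawn here, read from left to right, is a loss of dinitrogen from a 2,5-disubstituted tetrazole to a nitrile imine. Which bonds have to go? Compare the two sides: C6-N2 breaks and N7-N9 breaks, and N9 and N2 leave as a molecule of their own.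

What would a forecaster say from these structures alone? The forecaster reasoned that the ring would have to give up its stabilisation ahead of any payback from the dinitrogen triple bond. It expected that cost to set the barrier. It thought the aryl group on C6 would ease the barrier only modestly. The forecaster expected C6-N2 to lengthen ahead of N7-N9. The aryl-bearing carbon should stabilise positive character as the ring opens, and the electron pair left on N7 should be harder to accommodate. It expected one stage through a single transition state. That transition state should lie on the late side, past the midpoint, since the step should cost energy and the ring should be largely open ahead of the triple bond.

Now walk along the path with the calculation. What follows is electronic energy at B3LYP-D3(BJ)/def2-SVP in the gas phase wherever nothing else is named, with each barrier counted from the minimum at the reactant end of the path. Bond orders are Wiberg bond orders in the IAO basis and charges are IAO charges.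

Keep your eye on C6-N2 and N7-N9: at 24% of the stretch of the path in which the bonds change the electronic energy at B3LYP-D3(BJ)/def2-SVP in the gas phase is 28.8 kcal/mol above the minimum at the reactant end of the path, with C6-N2 at 1.41 Å (bond order 1.12), N7-N9 at 1.81 Å (0.76). As to the sequence, the blind forecast that C6-N2 would change before N7-N9 along the path has the numbers leaning against it: they put N7-N9 ahead, though not by enough on every measure for a firm call.

Where does the transition state lie? The transition state lies at 56% of the stretch of the path in which the bonds change. On its place along the path, the blind forecast that the transition state would be late holds: judged by how far the bond changes have come, the transition state is late. How high is that saddle point? The calculation finds a 43.9 kcal/mol barrier in electronic energy above the minimum at the reactant end of the path at B3LYP-D3(BJ)/def2-SVP in the gas phase. Right beside it stands a 51.8 kcal/mol barrier in electronic energy above the minimum at the reactant end of the path at ωB97M-V/def2-TZVP//B3LYP-D3(BJ)/def2-SVP in the gas phase. The blind forecast of 40.0 kcal/mol for the barrier in electronic energy above the minimum at the reactant end of the path at B3LYP-D3(BJ)/def2-SVP in the gas phase was 3.9 kcal/mol too low. And how many stages does the path have? The blind forecast that the path would run in one stage holds: the path runs in one stage.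

Look again at C6-N2 and N7-N9: at 99% of the stretch of the path in which the bonds change the electronic energy at B3LYP-D3(BJ)/def2-SVP in the gas phase is 32.2 kcal/mol above the minimum at the reactant end of the path, with C6-N2 at 2.41 Å (bond order 0.08), N7-N9 at 2.55 Å (0.08). At 99% of that stretch the path is not yet at its end: the energy there lies 6.9 kcal/mol above the minimum at the product end of the path. The calculation gives a reaction energy of 25.3 kcal/mol in electronic energy between the minima at the two ends of the path at B3LYP-D3(BJ)/def2-SVP in the gas phase.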